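`[CH2:2]=[CH2:8].COc1ccc([C:7](=[O:4])[O:1][OH:3])cc1>>[CH2:2]1[CH2:8][O:3]1.COc1ccc([C:7]([OH:4])=[O:1])cc1`

`[CH2:2]=[CH2:8].Fc1c(F)c(F)c([C:7](=[O:4])[O:1][OH:3])c(F)c1F>>[CH2:2]1[CH2:8][O:3]1.Fc1c(F)c(F)c([C:7]([OH:4])=[O:1])c(F)c1F`

As drawn, from left to right, either reaction is an epoxidation of an alkene by a peracid (the Prilezhaev reaction).

Both members share one alkene, ethylene, whose methylene ends C2 and C8 are joined by a double bond. Both also share the reacting part of the peracid: C7 carries the carbonyl oxygen O4 and a single bond to O1, and O1 is bonded to O3, which bears the hydrogen H3. In the 4-methoxyphenyl member and the pentafluorophenyl member alike, O3 passes from the peracid to the alkene: C2-O3 and C8-O3 form, and O3-O1 breaks. The hydrogen changes partner in the same step: O3-H3 breaks and H3-O4 forms. As drawn, C2-C8 drops to a single bond, C7-O4 drops to a single bond, and O1-C7 rises to a double bond.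

The one group that differs is the aryl ring on C7. In the 4-methoxyphenyl member, a methoxy group stands on the ring carbon opposite the attachment to C7; in the pentafluorophenyl member, fluorine stands on all five remaining ring carbons. This group is bonded directly to C7. C7 keeps its three neighbours as drawn, and its neighbours O1 and O4 each lose or gain a bond.

Each member gives ethylene oxide, a three-membered ring of two carbons and one oxygen. The second product in each member is a carboxylic acid that keeps the aryl ring of its peracid on C7, with the former H3 on O4 and O1 as the carbonyl oxygen.

Each structure is the one optimised at B3LYP-D3(BJ)/def2-SVP, whatever the level of its energy; two barriers that lie 1.0 kcal/mol or less apart count as too close to call; either member's barrier starts from the separated molecules; the barriers are told in electronic energy, in the gas phase.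

For the 4-methoxyphenyl member the barrier at M06-2X/def2-TZVP is 29.8 kcal/mol, for the pentafluorophenyl member it is 26.5 kcal/mol, a gap of 3.3 kcal/mol with the pentafluorophenyl member as the lower.

The 4-methoxyphenyl member's barrier stands at 25.9 kcal/mol and the pentafluorophenyl member's at 22.5 kcal/mol at ωB97M-V/def2-TZVP; the pentafluorophenyl member's is the lower by 3.4 kcal/mol.

The barriers move by -3.9 kcal/mol for the 4-methoxyphenyl member and by -4.0 kcal/mol for the pentafluorophenyl member between M06-2X/def2-TZVP and ωB97M-V/def2-TZVP; the gap between the two, counted as the pentafluorophenyl member's barrier less the 4-methoxyphenyl member's, changes from -3.3 kcal/mol to -3.4 kcal/mol, by 0.1 kcal/mol.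

Over 570 counted pairs, made of 412 reactions of this class, a barrier's move has a median size of 4.1 kcal/mol, a gap's move one of 0.2 kcal/mol, and eight of ten gaps move by no more than 0.5 kcal/mol; 443 of the pairs have a gap that is called at M06-2X/def2-TZVP: at ωB97M-V/def2-TZVP the order is kept in 422 of these, turned round in none and too close to call in 21; this pair is one of those counted.

When a further pair of the class is taken up, the gap at ωB97M-V/def2-TZVP is usually found within 0.5 kcal/mol of the gap at M06-2X/def2-TZVP; a barrier by itself moves by 4.1 kcal/mol in the median, at least twice as far as a gap (0.2 kcal/mol); these numbers leave aside how near either level comes to the truth.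

This pair's gap moves by 0.1 kcal/mol, within the 0.5 kcal/mol that eight of ten keep; the pentafluorophenyl member has the lower barrier at M06-2X/def2-TZVP and at ωB97M-V/def2-TZVP alike: the order holds.

How often such an estimate holds was counted on some computed cases of the class; for further cases it may hold less often.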